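`CCC(=O)C(C)(C)[C:1]#[CH:4].C[S:8][OH:3]>>CCC(=O)C(C)(C)/[CH:1]=[CH:4]/[S@:8](C)=[O:3]`

`COC(=O)CC(C)(C)[C:1]#[CH:4].C[S:8][OH:3]>>COC(=O)CC(C)(C)/[CH:1]=[CH:4]/[S@@:8](C)=[O:3]`

The two reactions drawn here belong to one class: read from left to right, each is a syn addition of a sulfenic acid to an alkyne over five centres, giving the vinyl sulfoxide.

The single change between the two structures lies in one group: the propanoyl member carries a propanoyl group where the (methoxycarbonyl)methyl member carries a (methoxycarbonyl)methyl group. In the propanoyl member the alkyne is also a ketone, its carbonyl carbon bonded directly to a quaternary carbon; in the (methoxycarbonyl)methyl member a methylene stands between that quaternary carbon and the carbonyl carbon of a methyl ester. The quaternary carbon also bears two methyl groups and the alkyne carbon C1. The changed group stands on this unlabelled carbon, next to the reacting atom C1, and on no atom that gains or loses a bond. The other alkyne carbon, C4, is terminal and carries its hydrogen. The partner in both reactions is methanesulfenic acid, in which S8 bears a methyl group and is bonded to O3, and O3 holds H3. Two bonds form, C1-H3 and C4-S8, and one breaks, O3-H3. C1-C4, drawn triple in the alkyne, is drawn double in the product. O3 stays on S8 as the sulfoxide oxygen, and O3-S8, drawn single in the acid, is drawn double in the product. Each product is an alkene with the quaternary carbon on C1 and the methylsulfinyl group on C4, trans across the double bond, and the ketone or the ester intact.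

The numbers compared are barriers at B3LYP-D3(BJ)/def2-SVP in the gas phase; for either member a barrier is the height above the separated molecules; gaps of 1.0 kcal/mol or less are left uncalled; both kinds of energy are computed on one set of geometries, optimised at B3LYP-D3(BJ)/def2-SVP, with the harmonic frequencies from there; the zero-point-corrected energy is the electronic energy plus the zero-point energy of the harmonic vibrations. For the propanoyl member the barrier in electronic energy is 8.6 kcal/mol, for the (methoxycarbonyl)methyl member it is 6.7 kcal/mol; the (methoxycarbonyl)methyl member's is the lower by 1.9 kcal/mol. The barriers in the zero-point-corrected energy are 7.4 kcal/mol for the propanoyl member and 5.6 kcal/mol for the (methoxycarbonyl)methyl member; the (methoxycarbonyl)methyl member's is the lower by 1.8 kcal/mol. Going from electronic energy to the zero-point-corrected energy, the barrier of the propanoyl member moves by -1.2 kcal/mol, that of the (methoxycarbonyl)methyl member by -1.1 kcal/mol; the (methoxycarbonyl)methyl member's barrier less the propanoyl member's makes a gap of -1.9 kcal/mol before the change and of -1.8 kcal/mol after, a move of 0.1 kcal/mol. Across 208 counted pairs of 166 reactions in this class, 1.3 kcal/mol is the median size of a barrier's move and 0.2 kcal/mol that of a gap's; eight of ten gaps move by 0.4 kcal/mol or less; counted over the 96 pairs whose gap is called in electronic energy: the same order in the zero-point-corrected energy in 91, the other order in none, too close to call in 5; this pair is one of those counted. As for a further pair of this class, take the gap in electronic energy as the estimate of the gap in the zero-point-corrected energy, usually to within 0.4 kcal/mol; against a gap's 0.2 kcal/mol, a barrier's own median move is 1.3 kcal/mol: twice as much or more; these numbers leave aside how near the harmonic treatment comes to the truth. This pair's gap moves by 0.1 kcal/mol, within the allowance of 0.4 kcal/mol; and the order stands: the lower barrier is the (methoxycarbonyl)methyl member's in electronic energy and in the zero-point-corrected energy.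

How often such an estimate holds was counted on some computed cases of the class; for further cases it may hold less often.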